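`CN(C)C(=O)[CH:7]=[N+:3]=[N-:9].C[C:1]#[CH:8]>>CN(C)C(=O)[C@H:7]1[N:3]=[N:9][C:1](C)=[CH:8]1`

`CN(C)C(=O)[CH:7]=[N+:3]=[N-:9].COC[C:1]#[CH:8]>>COC[C:1]1=[CH:8][C@H:7](C(=O)N(C)C)[N:3]=[N:9]1`

The two reactions shown share their class: either one, taken from left to right as drawn, is a 1,3-dipolar cycloaddition of a diazo compound to an alkyne.

One group separates the two reactions: C1 bears a methyl group in the methyl member and a methoxymethyl group in the methoxymethyl member. The left-hand side of each member holds two molecules. One is the diazo compound, in which C7 carries the dimethylamide group and is double-bonded to N3, and N3 is double-bonded to N9, with a positive formal charge on N3 and a negative one on N9. The other is a terminal alkyne, with the triple bond C8-C1 and a hydrogen on C8. The right-hand side of each member holds one molecule, a ring of five atoms in the sequence C7, N3, N9, C1, C8, with the formal charges gone. Two bonds are new there, C7-C8 and N9-C1, and no bond is gone. C7-N3 drops to a single bond, and C8-C1 drops to a double bond. The changed group stands on C1 on both sides, so it sits on an atom whose bonds change. In the methoxymethyl member its methylene carbon is the atom bonded to C1; its oxygen is bonded to that methylene carbon and carries a methyl group.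

Neither the kind of energy nor the medium changes: each number is an electronic reaction energy in the gas phase; at neither level is a structure relaxed again: reactants and products stand as optimised at B3LYP-D3(BJ)/def2-SVP; either member's reaction energy is a difference between the separate, relaxed molecules of the two sides: right-hand side less left-hand side; lower means further towards the negative; at 1.0 kcal/mol or less apart, two reaction energies are too close to call.

The reaction energies at B3LYP-D3(BJ)/def2-SVP are -49.1 kcal/mol (the methyl member) and -51.4 kcal/mol (the methoxymethyl member); the difference comes to 2.3 kcal/mol, and the lower value belongs to the methoxymethyl member.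

At ωB97M-V/def2-TZVP, -50.2 kcal/mol is computed as the reaction energy of the methyl member, -51.9 kcal/mol as that of the methoxymethyl member: a difference of 1.7 kcal/mol, and the methoxymethyl member lies lower.

The difference, the methoxymethyl member's reaction energy less the methyl member's, is itself a reaction energy: that of a formal exchange, the methoxymethyl member's reaction run forwards and the methyl member's run backwards.

From B3LYP-D3(BJ)/def2-SVP to ωB97M-V/def2-TZVP, -1.1 kcal/mol is the shift of the methyl member's reaction energy and -0.5 kcal/mol that of the methoxymethyl member's: the difference goes from -2.3 kcal/mol to -1.7 kcal/mol, a change of 0.6 kcal/mol.

Within the class (566 counted pairs from 491 reactions), by size, reaction energies shift by 2.5 kcal/mol in the median and differences change by 0.5 kcal/mol; eight in ten differences change by no more than 1.4 kcal/mol; for the 448 pairs that can be ranked at B3LYP-D3(BJ)/def2-SVP, the ranking at ωB97M-V/def2-TZVP is the same in 405, reversed in 11 and too close to call in 32; the pairs counted for the class include this pair.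

Looking ahead to the next pair of this class, take the difference at ωB97M-V/def2-TZVP to be its value at B3LYP-D3(BJ)/def2-SVP: within 1.4 kcal/mol of that value eight times out of ten; the ranking is kept in 405 of 448 ranked pairs; one reaction energy alone shifts by 2.5 kcal/mol in the median, at least double the 0.5 kcal/mol of a difference; the 1.4 kcal/mol reflects how the differences scatter, not how accurate either level is.

This pair's own difference changes by 0.6 kcal/mol between the two settings, within the rule's 1.4 kcal/mol; and the methoxymethyl member keeps the lower reaction energy from B3LYP-D3(BJ)/def2-SVP to ωB97M-V/def2-TZVP.

How often such an estimate holds was counted on some computed cases of the class; for further cases it may hold less often.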